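How far has the one new bond of this ring closure come when the path reaches its highest point?

The step as drawn is `C/[C:7]([CH-:5][N+:4]#[C:1]C1OCCO1)=[N:9]\C1CC1>>C[c:7]1[cH:5][n:4][c:1](C2OCCO2)[n:9]1C1CC1`.

The step drawn here, read from left to right, is a ring closure of a C-imidoyl nitrile ylide to an imidazole.

Which bonds have to change? The reactant is an open chain of five heavy atoms: C1, N4, C5, C7 and N9. C1 carries the dioxolane ring and is triply bonded to N4, which bears the formal positive charge. C5 holds one hydrogen and the formal negative charge. C7 carries a methyl group and is doubly bonded to N9. The two ends of the chain are therefore C1 and N9, and C1-N9 is the one bond that forms. As drawn, no bond breaks. The product is an imidazole with five ring atoms.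

Which groups stand at the reacting atoms? The dioxolane ring sits on C1 itself, the cyclopropyl group sits on N9 itself, and the methyl group sits on C7, the neighbour of N9. All three stay in place through the step.

How wide is the gap between the two chain ends at the transition state? The calculation finds a C1-N9 distance of 2.57 Å at the transition state, against a C1-N9 distance of 1.38 Å at the product end of the path.

How much bonding spans that gap? Bond orders are Wiberg bond orders in the IAO basis and charges are IAO charges, at B3LYP-D3(BJ)/def2-SVP. Across the gap the optimised structure has a bond order of 0.19 for C1-N9 at the transition state. C1-N9 has made 11% of its change in bond order.

What has become of the bonds inside the chain at that point? The same structure shows a bond order of 1.14 for C5-C7, a bond order of 2.05 for C1-N4 and a bond order of 1.69 for C7-N9.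

Does charge shift at the two atoms that are joining? The calculation places a charge of -0.05 e on C1 at the reactant end of the path and a charge of 0.01 e on C1 at the transition state. On the other end of the gap stand a charge of -0.33 e on N9 at the reactant end of the path and a charge of -0.30 e on N9 at the transition state.

Where, then, does the saddle point lie between reactant and product? This is an early transition state.

How high is the climb to it? The level is ωB97M-V/def2-TZVP//B3LYP-D3(BJ)/def2-SVP in the gas phase, the energies are given in electronic energy and a barrier is counted from the minimum at the reactant end of the path, unless something else is named. The calculation gives a barrier of 4.7 kcal/mol at ωB97M-V/def2-TZVP//B3LYP-D3(BJ)/def2-SVP in the gas phase, in electronic energy, above the minimum at the reactant end of the path.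

And where does the step end, once the imidazole ring is closed? The path closes with a reaction energy of -60.4 kcal/mol at ωB97M-V/def2-TZVP//B3LYP-D3(BJ)/def2-SVP in the gas phase, in electronic energy, between the minima at the two ends of the path.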